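The forecaster in this case had the drawn structures of both sides, the list of bonds that change, the level and the medium. It had no number of any kind: no energy, no length, no bond order. The step reads `c12c(cc(Cl)cc1)n(cc2CN(CC1CCCCC1)[C:4](=[O:6])[O:5][C:7]([CH3:9])(C)C)C(C)C>>c1c(CN([C:4](=[O:5])[OH:6])CC2CCCCC2)c2c(cc(cc2)Cl)n1C(C)C.C[C:7](=[CH2:9])C`. As drawn, the step is a loss of isobutene from a tert-butyl carbamate. In the reactant, C4 carries the carbonyl oxygen O6 and the oxygen O5, and O5 is bonded to the tertiary carbon C7, whose methyl carbon C9 bears H9. The substituents on nitrogen and the chlorinated ring system are drawn the same on both sides. Between the drawn sides, O6-H9 forms, O5-C7 breaks and C9-H9 breaks. C4-O6 becomes single, C4-O5 becomes a double bond and C7-C9 becomes double.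

From these structures the forecaster reasoned that the tertiary carbon C7 could carry positive charge well. It reasoned that cleavage of O5-C7 should be much further advanced than the proton transfer. The forecaster pictured an ion-pair-like transition state, with a tert-butyl cation nearly detached from a carbamate anion and handing a proton to the carbonyl oxygen. On that picture O5-C7 should be very long, beyond the values expected for primary alkyl esters. C9-H9 should be only moderately stretched, since a methyl hydrogen of the cation-like fragment would be quite acidic and the basic carbonyl oxygen would need only partial transfer. The forecaster argued that donation from the nitrogen lone pair should make O6 more basic and should help proton capture, while the leaving group should be somewhat poorer than a simple carboxylate. It judged that these effects should leave the barrier slightly below or close to that of a tert-butyl ester. It reasoned that charge separation would find no stabilisation in the gas phase, and that this should weigh on the barrier.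

The energies come next. The origin of both geometries and energies is OrbMol v2, a neural network potential. The potential approximates ωB97M-V/def2-TZVPD. Each electronic energy includes a correction from a small network taught on like steps at the potential's target DFT level. On the energies, numbers mean gas-phase free energy (low modes after Grimme, 298 K, 1 atm), counted from the reactant-side minimum. For the step as drawn, the calculation arrives at a barrier that comes to 37.7 kcal/mol. The blind forecast of 36.0 kcal/mol for the barrier came out 1.7 kcal/mol too low. The same computation finds an energy of reaction of 8.4 kcal/mol from one end of the path to the other, where the products stay together as one complex. One initial conformer underlies the barrier.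

The geometry of the saddle point remains. As for the bonds, GFN2-xTB supplied the Wiberg bond orders. The three bonds drawn as forming or breaking appear as O6-H9 with a bond order of 0.32 in the transition state, O5-C7 with a bond order of 0.26 and C9-H9 with a bond order of 0.52. Among the bonds whose order shifts, the saddle point has C4-O6 with a bond order of 1.31, C4-O5 with a bond order of 1.39 and C7-C9 with a bond order of 1.36. For the forming bond, the computed geometry has O6-H9 measuring 1.35 Å at the saddle, and the product has an O6-H9 separation of 0.98 Å in the path's last minimum. The carbon-oxygen bond that breaks appears as O5-C7 at 1.46 Å at the reactant end and as O5-C7 at 2.10 Å in the transition state. The forecast of 2.40 Å for O5-C7 turned out 0.30 Å too long. For the carbon-hydrogen bond that breaks, the optimised structures give C9-H9 at 1.09 Å at the path's start and C9-H9 at 1.28 Å in the transition structure. The forecast of 1.27 Å for C9-H9 turned out 0.01 Å too short. The correction enters the electronic energy only, and the thermal terms are the potential's own.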